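For the step `CCC/[N:9]=[C:3](C)/[CH:8]=[C:5](/C)[O:2][C:1](C)=O>>CCC[N:9](/[C:3](C)=[CH:8]\[C:5](C)=[O:2])[C:1](C)=O`, which bonds change, and how high is the barrier?

One bond has to be made and one has to be broken: N9-C1 forms and O2-C1 breaks. Both belong to C1, the carbonyl carbon of the acetyl group, so the acetyl group leaves oxygen O2 and ends on nitrogen N9. In the reactant C1 is bonded to O2, to its methyl group and to its carbonyl oxygen; in the product it is bonded to N9, to the same methyl group and to the same carbonyl oxygen. O2 and N9 are the two ends of one chain of five atoms, N9, C3, C8, C5 and O2, and the acetyl group passes from one end to the other.

The chain changes with it. As drawn in the reactant, N9 and C3 share a double bond, C3 and C8 a single bond, C8 and C5 a double bond, and C5 and O2 a single bond. In the product each of these four links has the other order: N9-C3 drops to a single bond, C3-C8 rises to a double bond, C8-C5 drops to a single bond and C5-O2 rises to a double bond. So O2 ends as a carbonyl oxygen on C5, and N9 ends as a nitrogen with three neighbours: its propyl group, C3 and C1. The reactant holds an imine at one end of the chain and an enol ester at the other; the product holds an amide at N9 and a ketone at C5, linked through C3 and C8. C8 keeps its one hydrogen, C3 and C5 keep their methyl groups, and the propyl group stays on N9. Neither structure bears a formal charge, and reactant and product are isomers, so the whole change is a reshuffling of bonds among these six atoms. What remains is the height of the barrier that separates them.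

No structure was relaxed in a solvent: each number there rests on single points at the gas-phase geometries and is set against the gas phase; energies are electronic, at B3LYP-D3(BJ)/def2-SVP, the barrier counted from the minimum at the reactant end of the path; 0.5 kcal/mol or less counts as about the same. The calculation gives the transfer of the acetyl group a barrier of 5.2 kcal/mol in the gas phase. For acetonitrile, the conductor-like model lowers the barrier by 2.3 kcal/mol; SMD lowers it by 2.1 kcal/mol. For toluene, the conductor-like model lowers the barrier by 1.2 kcal/mol; SMD lowers it by 1.0 kcal/mol. In the conductor-like model the barrier comes out 1.1 kcal/mol lower in acetonitrile than in toluene. By charge is meant the IAO charge. The labelled atoms as drawn are N9, C3, C8, C5, O2 and C1, and at them N9-C1 forms, O2-C1 breaks, C3-C8 rises to a double bond, C5-O2 rises to a double bond, N9-C3 drops to a single bond and C8-C5 drops to a single bond. Signs aside, the labelled atoms bear about as much charge at the transition state as at the reactant end of the path. Take 100 steps computed alike whose labelled atoms bear about as much charge, signs aside, at the transition state: acetonitrile in the conductor-like model lowers the barrier in 54 of them, leaves it about the same in 33 and raises it in 13; this step is among the 54 with the lower barrier; in SMD acetonitrile lowers this step's barrier.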